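The ring of atoms in which the bonds change belongs to the saddle point of this step, `C1CC1/[CH:4]=[S+:7]/[O-:6].FC(F)(F)[C:9]#[CH:3]>>FC(F)(F)[C:9]1=[CH:3][O:6][S:7][C@@H:4]1C1CC1`: there the reacting atoms form a ring of five atoms, C4, S7, O6, C3 and C9. Three of these atoms come from `C1CC1/[CH:4]=[S+:7]/[O-:6]`. In that partner C4 carries a hydrogen and a cyclopropyl group and is double-bonded to S7, and S7 is bonded to O6; as drawn, S7 bears a formal positive charge and O6 a formal negative one. The other two atoms come from `FC(F)(F)[C:9]#[CH:3]`, where C3 carries a hydrogen, C9 carries the trifluoromethyl group, and a triple bond joins C3 and C9. The chain C4, S7, O6 has two ends and the alkyne offers two carbons, so two new bonds close a ring. The pairing as drawn joins C4 to C9 and O6 to C3: C4-C9 forms and O6-C3 forms. The alkyne carbon that bears the trifluoromethyl group therefore ends up bonded to C4, and the one that bears the hydrogen ends up bonded to oxygen. In the same step C4-S7 drops to a single bond and C9-C3 drops to a double bond. O6-S7 is drawn as a single bond on both sides of the arrow. The product is `FC(F)(F)[C:9]1=[CH:3][O:6][S:7][C@@H:4]1C1CC1`, a five-membered ring with the sequence C9, C3, O6, S7, C4. Both formal charges are gone, and S7 is a neutral sulfur bonded to O6 and C4. C4 has four single bonds, to C9, S7, a hydrogen and the cyclopropyl group, and is a stereocentre as drawn. No atom is lost: the product holds every atom of both partners.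

Energies are electronic, at B3LYP-D3(BJ)/def2-SVP; the barrier is counted from the complex of the two partners; each number in a solvent rests on single points at the gas-phase geometries and is set against the gas phase; 0.5 kcal/mol or less counts as about the same. The calculation arrives at a barrier of 14.3 kcal/mol in the gas phase. In acetonitrile the barrier moves up 0.1 (conductor-like model) and down 0.4 (SMD), in toluene 0.0 and down 0.2, in kcal/mol: all four lie within 0.5 and count as about the same as in the gas phase. By charge is meant the IAO charge. The labelled atoms are C3 and C9 of the alkyne and C4, S7 and O6 of the other partner, and at them C4-C9 and O6-C3 form, C4-S7 drops to a single bond and C9-C3 drops to a double bond. At the transition state the labelled atoms bear 0.40 e less charge, signs aside, than at the reactant end of the path. Take the 7,221 steps computed alike whose labelled atoms bear over 0.10 e less charge, signs aside, at the transition state: in every 100 of them acetonitrile in the conductor-like model lowers the barrier in 31, leaves it about the same in 37 and raises it in 32; this step is among the 37 with about the same barrier; in SMD acetonitrile leaves this step's barrier about the same. Oxidised sulfur needs a larger basis than def2-SVP. With the geometries unchanged, a better level, ωB97M-V/def2-TZVP, gives this step a gas-phase barrier of 21.5 kcal/mol.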